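How high is the climb when `[CH:1]1=[C:3](c2cccnc2)[CH2:8][N:5]=[N:7][CH2:4]1` gives off dinitrogen, and what does the transition state look like?

The forecaster thought of a concerted retro cycloaddition the moment the ring came into view. Let us read the drawing with that thought beside us, because everything else has to start from the same atoms. The ring has six members, in the order C3, C1, C4, N7, N5, C8. A pyridyl ring hangs on C3. C3 is joined to C1 by a double bond, and N7 is joined to N5 by another. C4 and C8 are the two methylene carbons, and each of them is bonded to one ring nitrogen. On the other side of the arrow stand the diene `[CH2:4]=[CH:1][C:3](=[CH2:8])c1cccnc1` and dinitrogen, `[N:5]#[N:7]`. To get there, C8-N5 and C4-N7 break. C8-C3 rises to a double bond, C1-C4 rises to a double bond, C3-C1 drops to a single bond, and N7-N5 rises to a triple bond.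

Now follow the forecaster's reasoning. The forecaster reasoned that the driving force should be enormous, since dinitrogen would be released and the diene would be conjugated with the pyridyl ring. The forecaster concluded that the transition state would be early. The ring would still be recognisably intact at that point. The pyridyl group was thought to create an asymmetry between the two breaking bonds. The forecaster mistakenly held that stretching C8-N5 should delocalise developing electron density into the aryl ring, and that stretching C4-N7 should only build an allylic fragment without extra conjugation; it is the other way round, since only stretching C4-N7 puts the pyridyl at the end of an allylic fragment. The forecaster's premise would make C8-N5 the longer bond at the transition state, with C4-N7 lagging somewhat. For the height of the barrier, the forecaster argued that dinitrogen extrusions of this kind should need only mild heating, and it reasoned that conjugation at the forming diene would ease the climb a little further.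

Hold on to that reasoning while we go through the calculation, one quantity at a time, starting with the distances. For the bond from C8 to the ring nitrogen, the computed path has a C8-N5 distance of 1.50 Å at the reactant end of the path and a C8-N5 distance of 1.79 Å at the transition state. The forecast of 2.15 Å for C8-N5 was 0.36 Å too long. Across the ring, the path has a C4-N7 distance of 1.51 Å at the reactant end of the path and a C4-N7 distance of 1.88 Å at the transition state. The forecast of 2.05 Å for C4-N7 was 0.17 Å too long. Placed side by side, C4-N7 at the transition state, 1.88 Å, is longer than C8-N5, 1.79 Å. The forecast that C8-N5 would be the longer bond does not hold.

The saddle point carries a single imaginary frequency of 538i cm-1, and the path runs in one stage. For the motion across that saddle point, C8-N5 makes up 46% of the stretching of the two breaking bonds in the imaginary mode, and C4-N7 makes up 54% of the stretching of the two breaking bonds in the imaginary mode.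

Distances alone are hard to compare between bonds of different kinds, so we want a second measure. Here, by bond order is meant the Wiberg bond order in the IAO basis, by charge the IAO charge, at B3LYP-D3(BJ)/def2-SVP. The optimised saddle point has C8-N5 with a bond order of 0.62 at the transition state and C4-N7 with a bond order of 0.55. Within the carbon chain it has C8-C3 with a bond order of 1.24, C1-C4 with a bond order of 1.33 and C3-C1 with a bond order of 1.49. The nitrogen pair shows N7-N5 with a bond order of 2.36. Those values convert into progress along each bond: C8-N5 stands at 36% of its change in bond order, and C4-N7 stands at 42% of its change in bond order. On average the two breaking bonds stand at 39% of their change in bond order, with a synchronicity of 0.92 at the transition state. The blind forecast that the transition state would be early holds: the transition state is early.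

A quick look at the departing nitrogen atoms comes next. The path has a charge of -0.09 e on N7 at the reactant end of the path and a charge of -0.06 e on N7 at the transition state. Its partner has a charge of -0.09 e on N5 at the reactant end of the path and a charge of -0.06 e on N5 at the transition state.

That leaves the energies, and they need a convention: unless something else is named, an energy here is an electronic energy with zero-point energy at ωB97M-V/def2-TZVP on geometries from B3LYP-D3(BJ)/def2-SVP in the gas phase, and a barrier is counted from the reactant at its lowest located minimum. For the step as a whole, the calculation gives a reaction energy of -39.7 kcal/mol in electronic energy with zero-point energy between the separate, relaxed molecules of the two sides at ωB97M-V/def2-TZVP//B3LYP-D3(BJ)/def2-SVP in the gas phase. A continuum medium can be placed around the molecules as well. Going from the gas phase to a conductor-like polarizable continuum model of toluene at B3LYP-D3(BJ)/def2-SVP, in electronic energy, raises the barrier, counted from the reactant at its lowest located minimum, by 1.2 kcal/mol. With a second medium, going from the gas phase to a conductor-like polarizable continuum model of acetonitrile at B3LYP-D3(BJ)/def2-SVP, in electronic energy, raises the barrier, counted from the reactant at its lowest located minimum, by 2.1 kcal/mol.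

Now to the height you asked about: with the saddle point and the minima on both sides kept as optimised at B3LYP-D3(BJ)/def2-SVP, the barrier in electronic energy with zero-point energy above the reactant at its lowest located minimum in the gas phase comes to 8.2 kcal/mol at B3LYP-D3(BJ)/def2-SVP, 10.6 kcal/mol at PBE0-D3(BJ)/def2-TZVP, 13.9 kcal/mol at ωB97X-D/def2-SVP, 12.0 kcal/mol at ωB97X-D/def2-TZVP and 11.1 kcal/mol at ωB97M-V/def2-TZVP. The blind forecast of 24.0 kcal/mol for the barrier in electronic energy with zero-point energy above the reactant at its lowest located minimum at ωB97M-V/def2-TZVP//B3LYP-D3(BJ)/def2-SVP in the gas phase was 12.9 kcal/mol too high.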